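`O=[C:1]=[CH:7]F.CC(C)(C)[CH:4]=[O:3]`

A fluorine atom sits on carbon C7 of the ketene, and a tert-butyl group sits on carbon C4 of the aldehyde. In the fluoroketene `O=[C:1]=[CH:7]F`, the end carbon C7 carries that fluorine atom and one hydrogen atom and is doubly bonded to the central carbon C1. C1 has two double bonds, one to C7 and one to the terminal oxygen atom, and carries no substituent. Fluorine is the single substituent of this ketene. In the aldehyde `CC(C)(C)[CH:4]=[O:3]`, the carbonyl carbon C4 carries one hydrogen atom and the tert-butyl group and is doubly bonded to the carbonyl oxygen O3. The quaternary carbon of the tert-butyl group stands directly on C4 and bears three methyl groups.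

The whole change is written `O=[C:1]=[CH:7]F.CC(C)(C)[CH:4]=[O:3]>>CC(C)(C)[C@H:4]1[C@H:7](F)[C:1](=O)[O:3]1`. The carbon-carbon bond C7-C4 forms between the end carbon of the ketene and the carbonyl carbon of the aldehyde, and the carbon-oxygen bond C1-O3 forms between the central carbon of the ketene and the aldehyde oxygen. In the same step, C7-C1 drops to a single bond and C4-O3 drops to a single bond. Every atom of both reactants stays in the product.

The product `CC(C)(C)[C@@H:4]1[O:3][C:1](=O)[C@H:7]1F` holds a four-membered ring. That ring runs from C4 to C7, on to C1, on to O3 and back to C4. C1 is now the carbonyl carbon of a cyclic ester, with its terminal oxygen atom as the carbonyl oxygen and O3 as the ring oxygen. The fluorine atom ends up on the ring carbon C7, which keeps its hydrogen atom. The tert-butyl group ends up on the ring carbon C4, which also keeps its hydrogen atom. Both C4 and C7 carry four different groups, and the product is drawn with a defined configuration at each of them.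

As drawn, this reaction is a [2+2] cycloaddition of a ketene with a carbonyl compound to a beta-lactone; a card of that class is counted over 31 such reactions that we have computed ourselves, each with a path that joins its two ends; all of them pair a monosubstituted ketene with an aliphatic aldehyde, come from parent structures in which the group on the ketene's end carbon and the group on the aldehyde's carbonyl carbon are varied, and have 9 to 12 non-hydrogen atoms in all. At ωB97M-V/def2-TZVP//B3LYP-D3(BJ)/def2-SVP in the gas phase, all energies are electronic; a barrier counts from the separated molecules. The card's barriers have a median of 17.9 kcal/mol; eight of ten lie between 11.7 kcal/mol and 23.1 kcal/mol. Tried on its own members, each left out in turn, the median of the others misses the calculated barrier by 3.3 kcal/mol on the mean; 48% of these estimates lie within two kcal/mol. This reaction's own estimate, made without it, is 17.9 kcal/mol. The barrier from the calculation itself is 11.0 kcal/mol. That lies under the lower end of the span of the card's middle eight tenths. The estimate missed by 6.9 kcal/mol, too high; that is larger than the card's mean error of 3.3 kcal/mol. At the saddle point, C7-C4: between 2.10 Å and 2.45 Å in eight of ten of the card's reactions, 2.33 Å by the card's estimate, 2.46 Å in the calculation; C1-O3: between 1.68 Å and 2.10 Å in eight of ten of the card's reactions, 1.83 Å by the card's estimate, 1.75 Å in the calculation. As judged by how far its bonds have changed, the saddle point is early.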